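Start with what sits on the reacting carbons, as drawn: `C/[CH:8]=[CH:4]/C(=[OH+])/[CH:6]=[CH:2]/C(F)(F)F>>C[C@H:8]1[CH+:4]C(O)=[CH:6][C@@H:2]1C(F)(F)F`. The step drawn here, read from left to right, is a Nazarov cyclisation. The molecule on the left is a ketone with a proton on its oxygen, and that oxygen carries the formal positive charge. The carbon bonded to this oxygen stands in the middle of a chain of five carbons and bears no hydrogen. On each side of it lies a carbon-carbon double bond. One of these is C8-C4: C4 is bonded to the central carbon and bears one hydrogen, while C8 is the outer end and bears a methyl group and one hydrogen. The other is C6-C2: C6 is bonded to the central carbon and bears one hydrogen, while C2 is the outer end and bears a trifluoromethyl group and one hydrogen. The chain therefore carries one substituent at each outer end, and these two groups are different. Reading from left to right, the two outer carbons join: C8-C2 forms and closes a five-membered ring made up of all five chain carbons. C8-C4 drops to a single bond, and C6-C2 drops to a single bond. In the product, the central carbon bears a hydroxyl group and a new double bond to C6, and the formal positive charge stands on C4. The drawing fixes the configuration at C8 and at C2, each of which keeps its substituent and one hydrogen. On geometries from B3LYP-D3(BJ)/def2-SVP throughout: electronic energies in the gas phase, with barriers from the reactant at its lowest located minimum. This step's barrier reads 23.6 kcal/mol at B3LYP-D3(BJ)/def2-SVP and 22.0 kcal/mol at ωB97M-V/def2-TZVP, a move by -1.6 kcal/mol. Its class, 73 steps computed alike, has a median of -1.3 kcal/mol for that change, with eight of ten from -3.7 kcal/mol to +0.2 kcal/mol: this step lies inside that span. The barrier at B3LYP-D3(BJ)/def2-SVP with the class's median added came within 2.4 kcal/mol of the barrier at ωB97M-V/def2-TZVP in eight of ten or more of these steps: allow for as much on a next step of the class. For this step too the sum came within the allowance: 22.3 kcal/mol, 0.3 kcal/mol from its barrier at ωB97M-V/def2-TZVP; taken as it is, the barrier at B3LYP-D3(BJ)/def2-SVP misses that at ωB97M-V/def2-TZVP by 1.6 kcal/mol; this step is one of the 73 steps counted.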